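`C[N+:5]([B-:3](F)(F)[CH2:4][C:2](c1cc(F)cc(F)c1)=[CH2:8])=[CH2:7]`

Six atoms make up the ring in which the bonds change: C7, N5, B3, C4, C2 and C8, in that sequence around the ring, and C8-C7 closes it. The reaction as drawn is `C[N+:5]([B-:3](F)(F)[CH2:4][C:2](c1cc(F)cc(F)c1)=[CH2:8])=[CH2:7]>>C[N:5]([B:3](F)F)[CH2:7][CH2:8][C:2](c1cc(F)cc(F)c1)=[CH2:4]`. As drawn, from left to right, this step is a transfer of the allyl group from boron to the imine carbon within the adduct of an allylborane with an imine, over a ring of six, giving an aminoborane. In the reactant, N5 carries a methyl group and a formal positive charge, and it is doubly bonded to the methylene carbon C7. B3 carries two fluorines and a formal negative charge, and it is bonded to N5 and to the methylene carbon C4. C4 is joined to C2, which bears the aryl group with its two fluorines and a double bond to the methylene end C8. The aryl group on C2 and the methyl group on N5 stand outside the ring of six.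

Reading across to the product, C8-C7 forms and C4-B3 breaks. C2-C4 rises to a double bond. C8-C2 drops to a single bond, and N5-C7 drops to a single bond as well. The product has N5 bonded to the methyl group, to B3 and to C7; C7 is joined to C8, and C8 to C2. The formal charges on N5 and B3 are gone from this structure. In the calculation the transition state has the shape of a chair. The structures leave open how high the barrier stands and where the transition state lies on the path.

For the path, unless the sentence names something else, read every energy as electronic energy at B3LYP-D3(BJ)/def2-SVP in the gas phase and every barrier as measured from the minimum at the reactant end of the path. The bond orders are of Wiberg's kind, in the IAO basis.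

What lengths and bond orders do C8-C7 and C4-B3 have on the climb? At 24% of the stretch of the path in which the bonds change, the electronic energy at B3LYP-D3(BJ)/def2-SVP in the gas phase is 3.5 kcal/mol above the minimum at the reactant end of the path, with C8-C7 at 2.36 Å (bond order 0.22), C4-B3 at 1.70 Å (0.74).

Where does the transition state lie? The transition state comes at 38% of the stretch of the path in which the bonds change.

How high is the barrier? The calculation gives a 4.6 kcal/mol barrier at B3LYP-D3(BJ)/def2-SVP in the gas phase, in electronic energy, above the minimum at the reactant end of the path. Beside it stands an 8.4 kcal/mol barrier at ωB97M-V/def2-TZVP//B3LYP-D3(BJ)/def2-SVP in the gas phase, in electronic energy, above the minimum at the reactant end of the path.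

Is this transition state early or late? Early or late is judged here by the bond orders: on average the two forming and breaking bonds have come 32% of their way at the transition state (early under 40%, late over 60%), which makes it early; the place on the way, in per cent of the stretch, is a second measure. The path has a single stage.

On the product side of the saddle point, C4-B3 and C8-C7 are the bonds to read again: at 74% of the stretch of the path in which the bonds change, the electronic energy at B3LYP-D3(BJ)/def2-SVP in the gas phase is 11.3 kcal/mol below the minimum at the reactant end of the path, with C8-C7 at 1.60 Å (bond order 0.92), C4-B3 at 2.12 Å (0.23). From the point at 74% of that stretch the energy has 12.7 kcal/mol yet to fall to the minimum at the product end of the path. The step as a whole has a reaction energy of -24.0 kcal/mol at B3LYP-D3(BJ)/def2-SVP in the gas phase, in electronic energy, between the minima at the two ends of the path.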